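Student: how close can one get to the transition state of this ring contraction from the drawings alone?

A good case to test that on. The forecaster had the two structures, the list of bonds that change, and the method to be used. It had no energy, no length and no bond order from the calculation. The reactant is `[H]/N=[C:1]1\[CH:5]=N[CH:3]=[C:2]1O`, a ring of five atoms made of C1, C5, the ring nitrogen, C3 and C2. C1 carries an exocyclic imino group and C2 carries a hydroxy group. The product is `N=[C:1]=[C:2](O)[CH:3]1N=[CH:5]1`. Here C3, C5 and the nitrogen make a ring of three atoms, and C3 is joined to C2, which keeps its hydroxy group and continues through C1 to the outer nitrogen. Reading one drawing against the other, C1-C5 breaks and C3-C5 forms, so C5 moves from one neighbour of C2 to the other while it stays attached to the ring nitrogen.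

Now the reasoning from the drawings. The forecaster reasoned that the conjugated ring of the reactant is a comfortable arrangement whose delocalisation would be given up on the way. It judged the product to be costly, since a small ring would be built and a cumulated unit would replace the conjugated imine. The forecaster thought that the hydroxy group and the outer nitrogen could help a little, but that they could not offset this cost. From this it concluded that the barrier should be a high one, of the kind it associated with carbon shifts that create small rings. It also inferred that the transition state should lie late, close to the product geometry. The forecaster pictured the new bond as largely made and the old one as well stretched, and it chose its two lengths to suit that picture.

Then to the calculation, starting with the geometry of the saddle point. The reacting atoms C1, C2, C3 and C5 form a ring of four atoms there, and the structure has a single imaginary frequency of 586i cm-1. For the bond being made, the optimised structure shows C3-C5 at 1.65 Å at the transition state, against C3-C5 at 1.45 Å at the product end of the path. The blind forecast of 1.85 Å for C3-C5 at the transition state was 0.20 Å too long. The bond being given up starts from C1-C5 at 1.50 Å at the reactant end of the path, and the saddle point has C1-C5 at 1.97 Å at the transition state. On this second length, the forecast of 2.05 Å for C1-C5 was 0.08 Å too long, which counts as a hit.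

The motion along the imaginary mode can be divided between these two bonds: C1-C5 makes up 69% of the stretching of the two forming and breaking bonds in the imaginary mode, and C3-C5 makes up 31% of the stretching of the two forming and breaking bonds in the imaginary mode.

Next comes the height of the saddle point. A convention is needed here: energies are given in electronic energy at B3LYP-D3(BJ)/def2-SVP in the gas phase, unless something else is named, and a barrier is counted from the minimum at the reactant end of the path. The climb comes out as an 83.9 kcal/mol barrier in electronic energy above the minimum at the reactant end of the path at B3LYP-D3(BJ)/def2-SVP in the gas phase. As to that figure, the blind forecast of 55.0 kcal/mol for the barrier in electronic energy above the minimum at the reactant end of the path at B3LYP-D3(BJ)/def2-SVP in the gas phase was 28.9 kcal/mol too low. The other end of the path gives a reaction energy of 50.0 kcal/mol in electronic energy between the minima at the two ends of the path at B3LYP-D3(BJ)/def2-SVP in the gas phase.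

What remains is where the saddle point stands between the two ends, and lengths alone are a poor guide to that. Bond orders serve here, with one note on terms: charges are IAO charges and bond orders are Wiberg bond orders in the IAO basis. The saddle point has C3-C5 with a bond order of 0.63 at the transition state and C1-C5 with a bond order of 0.44. Expressed as progress, C3-C5 has made 63% of its change in bond order, and C1-C5 has made 56% of its change in bond order. The two bonds of the C1, C2, C3 chain can be read in the same way, with C2-C1 with a bond order of 1.35 and C2-C3 with a bond order of 1.20. For the two bonds that are made and given up, the two forming and breaking bonds have made 60% of their change in bond order on average, and the path has a single stage. Regarding the placement of the transition state, the blind forecast that the transition state would be late does not hold: the saddle point is central.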